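In `C=C[O-:1]` the negative charge sits on O1, and O1 sits on a vinyl group. In `O=[C:7]1OC[CH:8]=[CH:2]1` C8 is joined to a methylene group and double-bonded to C2, while C2 is joined to C7. C7 is the carbonyl carbon and also carries the ring oxygen. That second molecule is a five-membered ring with one oxygen among its ring atoms.

The step as drawn is `C=C[O-:1].O=[C:7]1OC[CH:8]=[CH:2]1>>C=C[O:1][C@@H:8]1CO[C:7]([O-])=[CH:2]1`. As drawn, from left to right, this step is a conjugate addition to an unsaturated carbonyl compound. One bond forms, O1-C8. C8-C2 drops to a single bond, C2-C7 rises to a double bond, and the bond from C7 to the carbonyl oxygen drops to a single bond. On the right-hand side C8 carries O1 and a hydrogen, the vinyl group stays on O1, and the negative charge stands on the oxygen outside the ring on C7.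

What should this cost? From the structures alone, one would expect two effects to pull against each other. The forecaster reasoned that attack through oxygen would give up the delocalisation of the starting anion. The forecaster judged that the new carbon-oxygen bond should still release energy, and that the lost delocalisation should hold part of it back. For the barrier, the forecaster expected an electrostatic cost on the approach to C8. It reasoned that an oxygen end should attack carbon less readily than the carbon end of the same anion would.

How high is the climb, then? For all that follows, energies are given in electronic energy at ωB97M-V/def2-TZVP//B3LYP-D3(BJ)/ma-def2-SVP (with p functions on hydrogen) in a conductor-like polarizable continuum model of dimethyl sulfoxide and a barrier is counted from the separated molecules, unless something else is named; the geometries were optimised in that medium too. The calculation gives a barrier of 3.8 kcal/mol at ωB97M-V/def2-TZVP//B3LYP-D3(BJ)/ma-def2-SVP (with p functions on hydrogen) in a conductor-like polarizable continuum model of dimethyl sulfoxide, in electronic energy, above the separated molecules. The blind forecast of 11.0 kcal/mol for the barrier in electronic energy above the separated molecules at ωB97M-V/def2-TZVP//B3LYP-D3(BJ)/ma-def2-SVP (with p functions on hydrogen) in a conductor-like polarizable continuum model of dimethyl sulfoxide proved 7.2 kcal/mol too high.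

From which point is the climb counted? The two partners meet in a complex at the reactant end of the path, a minimum of its own. That second zero carries a barrier of 7.1 kcal/mol at ωB97M-V/def2-TZVP//B3LYP-D3(BJ)/ma-def2-SVP (with p functions on hydrogen) in a conductor-like polarizable continuum model of dimethyl sulfoxide, in electronic energy, above the complex of the two partners.

How far apart do the two zeros lie at the level of the geometries? Counted from the complex of the two partners the barrier in electronic energy at B3LYP-D3(BJ)/ma-def2-SVP (with p functions on hydrogen) in a conductor-like polarizable continuum model of dimethyl sulfoxide is 2.8 kcal/mol higher than counted from the separated molecules. The depth of the complex is no sharp number here: in a double-zeta basis close partners borrow each other's basis functions, and that lowers both the complex and the transition state by a few kcal/mol against the separated molecules.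

What do other levels make of the same structures? With the saddle point and the minima on both sides kept as optimised at B3LYP-D3(BJ)/ma-def2-SVP (with p functions on hydrogen), the barrier in electronic energy above the separated molecules in a conductor-like polarizable continuum model of dimethyl sulfoxide comes to 4.0 kcal/mol at B3LYP-D3(BJ)/ma-def2-SVP (with p functions on hydrogen), 3.9 kcal/mol at M06-2X/def2-TZVP, 2.2 kcal/mol at PBE0-D3(BJ)/def2-TZVP, 5.6 kcal/mol at ωB97X-D/def2-TZVP and 3.8 kcal/mol at ωB97M-V/def2-TZVP.

The surroundings come last. Going from the gas phase to a conductor-like polarizable continuum model of dichloromethane at B3LYP-D3(BJ)/ma-def2-SVP (with p functions on hydrogen), both on the geometries optimised in a conductor-like polarizable continuum model of dimethyl sulfoxide, in electronic energy, raises the barrier, counted from the separated molecules, by 18.7 kcal/mol. For a second medium, going from the gas phase to a conductor-like polarizable continuum model of dimethyl sulfoxide at B3LYP-D3(BJ)/ma-def2-SVP (with p functions on hydrogen), both on the geometries optimised in a conductor-like polarizable continuum model of dimethyl sulfoxide, in electronic energy, raises the barrier, counted from the separated molecules, by 20.9 kcal/mol. For a third, going from the gas phase to a conductor-like polarizable continuum model of water at B3LYP-D3(BJ)/ma-def2-SVP (with p functions on hydrogen), both on the geometries optimised in a conductor-like polarizable continuum model of dimethyl sulfoxide, in electronic energy, raises the barrier, counted from the separated molecules, by 21.1 kcal/mol.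

Where does the step lead? The path ends with a reaction energy of 2.4 kcal/mol at ωB97M-V/def2-TZVP//B3LYP-D3(BJ)/ma-def2-SVP (with p functions on hydrogen) in a conductor-like polarizable continuum model of dimethyl sulfoxide, in electronic energy, between the minima at the two ends of the path. The geometries' own level has a reaction energy of 4.0 kcal/mol at B3LYP-D3(BJ)/ma-def2-SVP (with p functions on hydrogen) in a conductor-like polarizable continuum model of dimethyl sulfoxide, in electronic energy, between the minima at the two ends of the path. The separate molecules show a reaction energy of -1.4 kcal/mol at ωB97M-V/def2-TZVP//B3LYP-D3(BJ)/ma-def2-SVP (with p functions on hydrogen) in a conductor-like polarizable continuum model of dimethyl sulfoxide, in electronic energy, between the separate, relaxed molecules of the two sides. The blind forecast of -5.0 kcal/mol for the reaction energy in electronic energy between the separate, relaxed molecules of the two sides at ωB97M-V/def2-TZVP//B3LYP-D3(BJ)/ma-def2-SVP (with p functions on hydrogen) in a conductor-like polarizable continuum model of dimethyl sulfoxide proved 3.6 kcal/mol too low.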